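`CC[C:4]1(CC)[CH:3]=[CH:5][CH:6]=[CH:10][CH2:8][S:9]1(=O)=O`

C4-S9 and C8-S9 are the two bonds that have to break in `CC[C:4]1(CC)[CH:3]=[CH:5][CH:6]=[CH:10][CH2:8][S:9]1(=O)=O>>CC[C:4](CC)=[CH:3]/[CH:5]=[CH:6]\[CH:10]=[CH2:8].O=[S:9]=O`, and no two atoms that stand unbonded in the reactant end up bonded. As drawn, from left to right, this step is a cheletropic loss of sulfur dioxide from a 2,7-dihydrothiepine 1,1-dioxide to a hexa-1,3,5-triene whose middle double bond is cis along the chain.

What does the reactant hold at these bonds? Its seven-membered ring `CC[C:4]1(CC)[CH:3]=[CH:5][CH:6]=[CH:10][CH2:8][S:9]1(=O)=O` has six carbons and one sulfur. S9 carries two oxygens and is bonded to C4 and C8. C4 bears two ethyl groups and no hydrogen, and C8 is a methylene carbon. Between them runs the chain C3, C5, C6, C10, with double bonds at C3-C5 and C6-C10.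

What becomes of the sulfur? C4-S9 and C8-S9 break in the same step, and S9 leaves with its two oxygens as `O=S=O`.

What becomes of the carbons? C3-C5 and C6-C10 drop to single bonds, while C4-C3, C5-C6 and C10-C8 rise to double bonds. The open chain `[CH2:8]=[CH:10]/[CH:6]=[CH:5]\[CH:3]=[C:4](CC)CC` has C4 at one end, bearing its two ethyl groups and a double bond to C3, and C8 at the other, a methylene end double-bonded to C10.

One level throughout, B3LYP-D3(BJ)/def2-SVP, gas phase, geometries and harmonic frequencies included; in this class one molecule passes through the saddle point; each barrier is taken from the reactant at its lowest located minimum. A barrier with zero-point energy is the electronic barrier plus the change in the energy that vibrations retain at absolute zero. This step's barrier goes from 18.8 kcal/mol in electronic energy to 16.1 kcal/mol with zero-point energy: by -2.7 kcal/mol. Four in five of 109 counted steps of the class show a correction from -3.0 kcal/mol to -2.5 kcal/mol, median -2.7 kcal/mol; this step's correction lies inside that range. Taking 2.7 kcal/mol off the electronic barrier of each of these steps gave the one with zero-point energy to within 0.3 kcal/mol in at least four cases in five: the margin to keep. Here: 16.1 kcal/mol with the median correction, 16.1 kcal/mol by the calculation: 0.0 kcal/mol apart, inside the margin. This step's electronic barrier is better taken from ωB97M-V/def2-TZVP, which on the same geometries gives 34.6 kcal/mol.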